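`C/[C:4](c1ccc([N+](=O)[O-])cc1)=[S+:7]\[O-:2].FC(F)(F)[C:5]#[CH:6]`

Study notes, starting from the two structures. C4 carries a methyl group and a para-nitrophenyl ring, and it is double-bonded to S7. S7 bears the formal positive charge and O2, bonded to S7, bears the formal negative one. On the alkyne, C5 carries the trifluoromethyl group and C6 is the terminal carbon with its hydrogen. The step as drawn: `C/[C:4](c1ccc([N+](=O)[O-])cc1)=[S+:7]\[O-:2].FC(F)(F)[C:5]#[CH:6]>>C[C@@:4]1(c2ccc([N+](=O)[O-])cc2)[S:7][O:2][CH:6]=[C:5]1C(F)(F)F`. As drawn, from left to right, this step is a 1,3-dipolar cycloaddition of a sulfine (a thiocarbonyl oxide) to an alkyne.

Reading the product: two new bonds form, C4-C5 and O2-C6. C4-S7 drops to a single bond and C5-C6 drops to a double bond. A ring of five atoms closes, and C4 ends up as a quaternary centre.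

What should the climb look like before any number? The forecaster reasoned that the trifluoromethyl group should lower the alkyne orbitals and make the alkyne a reactive partner. It reasoned that the para-nitrophenyl group should pull electron density out of the dipole, so the electronic match would be only moderate. The forecaster thought the quaternary centre at C4 would raise the barrier somewhat. The forecaster judged an alkyne a poorer partner than an alkene. For the overall energy, it expected two pi bonds to be traded for two sigma bonds, which should be strongly downhill. The retained sulfur-oxygen single bond and the lost conjugation of the aryl ring were expected to temper that.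

Now the numbers: what follows is electronic energy at ωB97M-V/def2-TZVP on geometries from B3LYP-D3(BJ)/def2-SVP in the gas phase wherever nothing else is named, with each barrier counted from the separated molecules. The starting figure is a barrier in electronic energy above the separated molecules at ωB97M-V/def2-TZVP//B3LYP-D3(BJ)/def2-SVP in the gas phase that comes to 17.7 kcal/mol. On its height, the blind forecast of 18.0 kcal/mol for the barrier in electronic energy above the separated molecules at ωB97M-V/def2-TZVP//B3LYP-D3(BJ)/def2-SVP in the gas phase lies 0.3 kcal/mol over the calculated value and counts as a hit.

Next I walk through the kinds of energy for this same saddle point and this same zero. Zero-point energy brings a barrier in electronic energy with zero-point energy above the separated molecules at ωB97M-V/def2-TZVP//B3LYP-D3(BJ)/def2-SVP in the gas phase that comes to 18.8 kcal/mol. Thermal terms give a barrier in enthalpy above the separated molecules at ωB97M-V/def2-TZVP//B3LYP-D3(BJ)/def2-SVP in the gas phase that comes to 18.2 kcal/mol. The free energy then shows a barrier in free energy (harmonic, 1 atm) above the separated molecules at ωB97M-V/def2-TZVP//B3LYP-D3(BJ)/def2-SVP in the gas phase that comes to 31.8 kcal/mol. Treating the low modes separately leaves a barrier in free energy (low modes after Grimme, 1 atm) above the separated molecules at ωB97M-V/def2-TZVP//B3LYP-D3(BJ)/def2-SVP in the gas phase that comes to 32.7 kcal/mol.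

A standard state is the reference concentration at which a free energy is quoted, and for dissolved species that reference is a fixed molarity rather than a fixed gas pressure. Changing the reference gives a barrier in free energy (harmonic, 1 M) above the separated molecules at ωB97M-V/def2-TZVP//B3LYP-D3(BJ)/def2-SVP in the gas phase that comes to 29.9 kcal/mol. With the low-mode treatment as well, the entry is a barrier in free energy (low modes after Grimme, 1 M) above the separated molecules at ωB97M-V/def2-TZVP//B3LYP-D3(BJ)/def2-SVP in the gas phase that comes to 30.8 kcal/mol.

All of this counts from the separated molecules. There is a second place to start the count. From there the calculation has a barrier in electronic energy above the complex of the two partners at ωB97M-V/def2-TZVP//B3LYP-D3(BJ)/def2-SVP in the gas phase that comes to 24.2 kcal/mol. The free-energy counterpart is a barrier in free energy (low modes after Grimme, 1 M) above the complex of the two partners at ωB97M-V/def2-TZVP//B3LYP-D3(BJ)/def2-SVP in the gas phase that comes to 26.4 kcal/mol.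

Last, where the step leads. The overall step has a reaction energy in electronic energy between the separate, relaxed molecules of the two sides at ωB97M-V/def2-TZVP//B3LYP-D3(BJ)/def2-SVP in the gas phase that comes to -54.8 kcal/mol. The blind forecast of -34.0 kcal/mol for the reaction energy in electronic energy between the separate, relaxed molecules of the two sides at ωB97M-V/def2-TZVP//B3LYP-D3(BJ)/def2-SVP in the gas phase lies 20.8 kcal/mol over the calculated value. The path itself has a reaction energy in electronic energy between the minima at the two ends of the path at ωB97M-V/def2-TZVP//B3LYP-D3(BJ)/def2-SVP in the gas phase that comes to -48.3 kcal/mol. The same path also has a reaction energy in electronic energy between the minima at the two ends of the path at B3LYP-D3(BJ)/def2-SVP in the gas phase that comes to -55.5 kcal/mol.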